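`C[C:6]1=[N+:2]([O-:1])CCC1.C[N:3]=[CH2:8]`

C6-N3 and O1-C8 have to be made in `C[C:6]1=[N+:2]([O-:1])CCC1.C[N:3]=[CH2:8]>>C[C@:6]12CCC[N:2]1[O:1][CH2:8][N:3]2C`, but which other bonds change, and what do the two sides look like?

As drawn, from left to right, this step is a 1,3-dipolar cycloaddition of a nitrone to an imine.

Start with the left side. The nitrone `C[C:6]1=[N+:2]([O-:1])CCC1` is a five-membered ring of C6, N2 and three methylene carbons. N2 carries the formal positive charge, and O1, bonded to it, carries the formal negative charge. C6 is double-bonded to N2 and bears a methyl group. The imine `[CH2:8]=[N:3]C` is an open chain: N3 bears a methyl group and is double-bonded to C8, a methylene end.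

On the right stands one molecule, `C[N:3]1[CH2:8][O:1][N:2]2CCC[C@:6]12C`, with no formal charges. Two bonds are new: C6-N3 joins the ring carbon to the imine nitrogen, and O1-C8 joins the oxygen to the methylene end. C6-N2 drops to a single bond, and N3-C8 drops to a single bond. A new five-membered ring is closed, made of C6, N3, C8, O1 and N2, and it shares C6-N2 with the nitrone's ring. C6 now has bonds to N2, N3, its methyl group and a ring methylene carbon, and the drawing gives it one defined configuration.

Both levels are run on one set of geometries, from B3LYP-D3(BJ)/def2-SVP; electronic energies in the gas phase are used throughout; reaction energies are differences between the separate, relaxed molecules of the two sides. This step's reaction energy is -10.1 kcal/mol at B3LYP/def2-SVP and -18.0 kcal/mol at B3LYP-D3(BJ)/def2-SVP; that is a shift of -7.9 kcal/mol. In this class, with 73 steps counted, the shift has its median at -7.5 kcal/mol; -8.5 kcal/mol to -6.2 kcal/mol holds eight of ten; among those counted, this step lies inside that span. For a further step of this class, the estimate of the reaction energy at B3LYP-D3(BJ)/def2-SVP is the value at B3LYP/def2-SVP less 7.5 kcal/mol, with a margin of 1.3 kcal/mol (how far the span above reaches from its median); that margin is on the change of level alone. Worked on this step, -10.1 kcal/mol less 7.5 kcal/mol makes -17.6 kcal/mol, against -18.0 kcal/mol at B3LYP-D3(BJ)/def2-SVP, a gap of 0.4 kcal/mol, inside the margin.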